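`C[Si:1](C)(C)[C@@H:4]1[CH:2]=[CH:7][CH:3]=[C:8]1c1ccco1>>C[Si:1](C)(C)[C@:8]1(c2ccco2)[CH:4]=[CH:2][CH:7]=[CH:3]1`

`C[Si:1](C)(C)[C@H:4]1[CH:2]=[CH:7][CH:3]=[C:8]1[N+](=O)[O-]>>C[Si:1](C)(C)[C@@:8]1([N+](=O)[O-])[CH:4]=[CH:2][CH:7]=[CH:3]1`

Each of the two reactions drawn here, read from left to right, is a [1,5]-sigmatropic shift of a silyl group around a cyclopentadiene ring.

The single change between the two structures is the group on C8: the 2-furyl member carries a furan ring bound there through a ring carbon, and the nitro member carries a nitro group bound through its nitrogen. Each reactant holds a cyclopentadiene ring of five carbons, C4, C2, C7, C3 and C8, with a trimethylsilyl group on the saturated ring carbon C4, which also bears a hydrogen. C4 and C8 are directly bonded in the ring, and the reactants are drawn with double bonds at C2-C7 and C3-C8. In both members, the Si1-C4 bond breaks and the Si1-C8 bond forms. In the ring, C4-C2 rises to a double bond and C3-C7 rises to a double bond, while C8-C3 drops to a single bond and C7-C2 drops to a single bond. The changed group stands on C8, the atom of the new bond, and C4, the atom of the broken bond, is its ring neighbour. Each product is again a cyclopentadiene, now with C8 as its saturated ring carbon, bearing both the trimethylsilyl group and the 2-furyl or nitro group.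

Either member's barrier starts from the reactant at its lowest located minimum; the geometries come from B3LYP-D3(BJ)/def2-SVP for both levels; no lower barrier is named where the two lie within 1.0 kcal/mol; all barriers here are electronic energies in the gas phase.

The 2-furyl member's barrier stands at 18.6 kcal/mol and the nitro member's at 17.2 kcal/mol at B3LYP/def2-SVP; the gap is 1.4 kcal/mol, and the lower barrier is the nitro member's.

At B3LYP-D3(BJ)/def2-SVP, the 2-furyl member has a barrier of 17.4 kcal/mol and the nitro member one of 15.8 kcal/mol: the nitro member has the lower barrier, by 1.6 kcal/mol.

The 2-furyl member's barrier moves by -1.2 kcal/mol from B3LYP/def2-SVP to B3LYP-D3(BJ)/def2-SVP, the nitro member's by -1.4 kcal/mol; the gap between the two, counted as the nitro member's barrier less the 2-furyl member's, changes from -1.4 kcal/mol to -1.6 kcal/mol, by 0.2 kcal/mol.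

Across 132 counted pairs of 107 reactions in this class, a single barrier moves by a median of 0.8 kcal/mol, the gap of a pair by a median of 0.4 kcal/mol, signs left aside; eight of ten gaps stay within 0.6 kcal/mol; 102 of the pairs have a gap that is called at B3LYP/def2-SVP: at B3LYP-D3(BJ)/def2-SVP the order is kept in 94 of these, turned round in none and too close to call in 8; this pair is one of those counted.

When a further pair of the class is taken up, carry the gap over from B3LYP/def2-SVP to B3LYP-D3(BJ)/def2-SVP unchanged and allow 0.6 kcal/mol, which covers eight cases of ten; the barriers themselves move at least twice as far: 0.8 kcal/mol in the median against 0.4 kcal/mol; these numbers leave aside how near either level comes to the truth.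

With 0.2 kcal/mol, the move of this pair's gap lies within the allowance of 0.6 kcal/mol; the nitro member has the lower barrier at B3LYP/def2-SVP and at B3LYP-D3(BJ)/def2-SVP alike: the order holds.

How often such an estimate holds was counted on some computed cases of the class; for further cases it may hold less often.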